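`C[B:6](C1CC1)[CH2:9][C:3]#[N:2]`

The forecaster thought first of boron and of the empty p orbital on B6. The step in question is `C[B:6](C1CC1)[CH2:9][C:3]#[N:2]>>C[B:6](C1CC1)[N:2]=[C:3]=[CH2:9]`. On the left, B6 carries a methyl group, a cyclopropyl ring and the methylene carbon C9, and C9 is joined to C3 of a cyano group whose nitrogen is N2. On the right, B6 keeps the methyl group and the cyclopropyl ring but stands on N2, while C9 has become a terminal methylene end. The step drawn here, read from left to right, is a 1,3 shift of boron from carbon to nitrogen in alpha-boryl nitriles. B6-N2 forms and B6-C9 breaks. C9-C3 is drawn single on the left and double on the right, and C3-N2 is drawn triple on the left and double on the right. Nothing enters or leaves, so all of the change lies within this one molecule. Every bond named so far lies within the unit of B6, C9, C3 and N2. The cyclopropyl ring has three carbons and is drawn intact on both sides.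

To the forecaster, that empty orbital could lean over the pi system of the cyano group. Boron would then pass through a four-membered arrangement that bridges C9 and N2. The forecaster reasoned that the linear, short cyano unit would make this bridge tighter than in an allyl system. It reasoned that the nitrogen end would be a poorer pi partner than a terminal alkene carbon. A barrier clearly above the easy boron shifts of allylic systems, yet still accessible, was therefore expected. The forecaster judged that the strong boron-nitrogen bond would repay the loss of the triple bond in part, and it expected a product a little less stable than the reactant. From this the forecaster concluded that the transition state should be central. Both B6-N2 and B6-C9 were expected to stand stretched beyond their equilibrium lengths in that bridged four-center arrangement.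

The calculation locates a saddle point with a single imaginary frequency of 292i cm-1. Along the path the bonds change in one stage. The height of this saddle point is the next question. Unless the sentence names something else, read every energy as electronic energy at ωB97M-V/def2-TZVP on geometries from B3LYP-D3(BJ)/def2-SVP in the gas phase and every barrier as measured from the minimum at the reactant end of the path. The climb comes out as a 28.6 kcal/mol barrier at ωB97M-V/def2-TZVP//B3LYP-D3(BJ)/def2-SVP in the gas phase, in electronic energy, above the minimum at the reactant end of the path. The blind forecast of 22.0 kcal/mol for the barrier in electronic energy above the minimum at the reactant end of the path at ωB97M-V/def2-TZVP//B3LYP-D3(BJ)/def2-SVP in the gas phase lies 6.6 kcal/mol under the calculated value. For the step as a whole there is a 1.1 kcal/mol reaction energy at ωB97M-V/def2-TZVP//B3LYP-D3(BJ)/def2-SVP in the gas phase, in electronic energy, between the minima at the two ends of the path.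

Geometry comes next, and the reactant structure has B6-C9 at 1.61 Å at the reactant end of the path. The saddle point has B6-C9 at 2.07 Å at the transition state. The forecast of 2.00 Å for B6-C9 is 0.07 Å shorter than the calculated value and counts as a hit. The product structure has B6-N2 at 1.41 Å at the product end of the path. The optimised saddle point has B6-N2 at 1.71 Å at the transition state. The forecast of 1.75 Å for B6-N2 is 0.04 Å longer than the calculated value and counts as a hit.

Bond orders and charges describe the same structure from another side. The charges are IAO charges and the bond orders are of Wiberg's kind, in the IAO basis, at B3LYP-D3(BJ)/def2-SVP. Around boron the transition state has a B6-N2 bond order of 0.59 at the transition state and a B6-C9 bond order of 0.43. Along the carbon-carbon-nitrogen chain stand a C9-C3 bond order of 1.39 and a C3-N2 bond order of 2.20. Boron carries a charge of 0.34 e on B6 at the reactant end of the path and then a charge of 0.33 e on B6 at the transition state. C9 carries a charge of -0.41 e on C9 at the reactant end of the path and then a charge of -0.37 e on C9 at the transition state. N2 carries a charge of -0.25 e on N2 at the reactant end of the path and then a charge of -0.26 e on N2 at the transition state.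

How far the bonds have come is the last question. B6-N2 stands at 47% of its change in bond order, and B6-C9 stands at 60% of its change in bond order. The two forming and breaking bonds have made 54% of their change in bond order on average, with a synchronicity of 0.88 at the transition state. Of the stretching of the two forming and breaking bonds in the imaginary mode, B6-C9 makes up 77%. The blind forecast that the transition state would be central holds: the saddle point is central.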